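`CN1[CH2:5][C:4](C(C)(C)C)=[C:2](C)[CH2:1]1>>Cn1[cH:5][c:4](C(C)(C)C)[c:2](C)[cH:1]1.[H][H]`

`CC(C)[C:4]1=[C:2](C)[CH2:1]N(C)[CH2:5]1>>CC(C)[c:4]1[c:2](C)[cH:1]n(C)[cH:5]1.[H][H]`

Read from left to right, both reactions drawn here are of one class: each is a loss of dihydrogen from a five-membered ring (a 1,4-elimination across the ring).

One group separates the two structures: the tert-butyl member carries a tert-butyl group on C4, and the isopropyl member carries an isopropyl group on that same carbon. The rest of the drawing is shared. Each reactant is a five-membered ring built from one nitrogen and four carbons: C1, C2, C4 and C5. The nitrogen bears a methyl group and sits between the two methylene carbons, C1 and C5. C2 and C4 are joined by the ring's double bond, and C2 bears a methyl group. In both reactions one bond forms, H5-H1, and two break, H5-C5 and C1-H1. The two hydrogens come off the carbons flanking the nitrogen and leave as dihydrogen. Within the ring, C5-C4 rises to a double bond, C2-C1 rises to a double bond, and C4-C2 drops to a single bond. The changed group sits on C4, a carbon with no hydrogen of its own, directly bonded to C5, which gives up H5. C1 lies two bonds from C4, through C2. Each reaction gives dihydrogen and a pyrrole with methyl groups on the nitrogen and on C2, and the member's own group on C4.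

The energies at both levels rest on the geometries optimised at B3LYP-D3(BJ)/def2-SVP; a gap is called only where it is larger than 1.0 kcal/mol; the kind of energy and the medium stay the same throughout: electronic energy, in the gas phase; the zero of both barriers is the reactant at its lowest located minimum.

The tert-butyl member comes to a barrier of 44.9 kcal/mol at B3LYP-D3(BJ)/def2-SVP, the isopropyl member to one of 46.3 kcal/mol; the tert-butyl member's is the lower by 1.4 kcal/mol.

The tert-butyl member's barrier stands at 47.1 kcal/mol and the isopropyl member's at 48.9 kcal/mol at ωB97M-V/def2-TZVP; between the two lies a gap of 1.8 kcal/mol, the tert-butyl member being the lower.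

Set against B3LYP-D3(BJ)/def2-SVP, ωB97M-V/def2-TZVP moves the tert-butyl member's barrier by +2.2 kcal/mol and the isopropyl member's by +2.6 kcal/mol; the gap between the two, counted as the isopropyl member's barrier less the tert-butyl member's, changes from +1.4 kcal/mol to +1.8 kcal/mol, by 0.4 kcal/mol.

Among 213 counted pairs that 178 reactions of the class form, the same change of level moves a barrier by 2.7 kcal/mol in the median and a pair's gap by 0.1 kcal/mol, sizes without sign; eight of ten gaps move by 0.3 kcal/mol or less; the order that is called at B3LYP-D3(BJ)/def2-SVP, in 60 pairs, stands at ωB97M-V/def2-TZVP in 56, is turned round in none and is too close to call in 4; this pair is one of those counted.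

When a further pair of the class is taken up, the gap at B3LYP-D3(BJ)/def2-SVP carries over to ωB97M-V/def2-TZVP as it is, within 0.3 kcal/mol in eight cases of ten; against a gap's 0.1 kcal/mol, a barrier's own median move is 2.7 kcal/mol: twice as much or more; the 0.3 kcal/mol comes from the spread of the gaps' moves and says nothing of the error of either level.

This pair's gap moves by 0.4 kcal/mol, beyond the allowance of 0.3 kcal/mol; and the order stands: the lower barrier is the tert-butyl member's at B3LYP-D3(BJ)/def2-SVP and at ωB97M-V/def2-TZVP.

How often such an estimate holds was counted on some computed cases of the class; for further cases it may hold less often.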